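Look first at what sits on the reacting atoms. In the diene `[CH2:5]=[CH:4][C:7](=[CH2:8])Cl` a chlorine stands on the inner carbon C7, and C8 and C5 are plain methylene ends. In the aldehyde `[O:1]=[CH:9]C1CC1` the carbonyl carbon C9 bears a cyclopropyl ring and one hydrogen, and O1 is its oxygen.

Which bonds must change? C8-C9 forms and C5-O1 forms, so a ring closes. C8-C7, C4-C5 and C9-O1 each drop to a single bond, and C7-C4 rises to a double bond. The product `Cl[C:7]1=[CH:4][CH2:5][O:1][C@@H:9](C2CC2)[CH2:8]1` keeps the chlorine on C7 and the cyclopropyl ring on C9. At the transition state the reacting atoms form a ring of six atoms, and the path is the endo one.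

How high should the climb be? The forecaster reasoned that an aldehyde without a Lewis acid would be a weak partner for a diene. It reasoned that the chlorine should do little to help the diene give electrons, so that neither partner would be activated. The cyclopropyl group was expected neither to hinder nor to help much. For the reaction energy the forecaster argued that trading two pi bonds for two sigma bonds should pay. It thought that the strong carbon-oxygen pi bond would trim the gain.

Now you need a convention: energies are given in electronic energy at ωB97M-V/def2-TZVP//B3LYP-D3(BJ)/def2-SVP in the gas phase, unless something else is named, and a barrier is counted from the separated molecules. For this saddle point the calculation finds a 27.1 kcal/mol barrier in electronic energy above the separated molecules at ωB97M-V/def2-TZVP//B3LYP-D3(BJ)/def2-SVP in the gas phase. On the height of the climb, the blind forecast of 28.0 kcal/mol for the barrier in electronic energy above the separated molecules at ωB97M-V/def2-TZVP//B3LYP-D3(BJ)/def2-SVP in the gas phase was 0.9 kcal/mol too high, which counts as a hit. The far side of the step lies at a reaction energy of -25.6 kcal/mol in electronic energy between the separate, relaxed molecules of the two sides at ωB97M-V/def2-TZVP//B3LYP-D3(BJ)/def2-SVP in the gas phase. The blind forecast of -15.0 kcal/mol for the reaction energy in electronic energy between the separate, relaxed molecules of the two sides at ωB97M-V/def2-TZVP//B3LYP-D3(BJ)/def2-SVP in the gas phase was 10.6 kcal/mol too high.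

What do other levels make of the same geometries? Side by side, with the saddle point and the minima on both sides kept as optimised at B3LYP-D3(BJ)/def2-SVP, the barrier in electronic energy above the separated molecules in the gas phase comes to 22.3 kcal/mol at B3LYP-D3(BJ)/def2-SVP, 24.4 kcal/mol at M06-2X/6-31G(d), 27.2 kcal/mol at M06-2X/def2-TZVP, 26.8 kcal/mol at ωB97X-D/6-311+G(d,p) and 27.1 kcal/mol at ωB97M-V/def2-TZVP. Take the shifts one at a time: set against B3LYP-D3(BJ)/def2-SVP, M06-2X/6-31G(d)//B3LYP-D3(BJ)/def2-SVP raises the barrier, counted from the separated molecules, by 2.1 kcal/mol, both in electronic energy in the gas phase. With the triple-zeta basis, set against B3LYP-D3(BJ)/def2-SVP, M06-2X/def2-TZVP//B3LYP-D3(BJ)/def2-SVP raises the barrier, counted from the separated molecules, by 5.0 kcal/mol, both in electronic energy in the gas phase. Finally, set against B3LYP-D3(BJ)/def2-SVP, ωB97X-D/6-311+G(d,p)//B3LYP-D3(BJ)/def2-SVP raises the barrier, counted from the separated molecules, by 4.6 kcal/mol, both in electronic energy in the gas phase.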